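How far does the barrier of this step differ from one level of theory to the next?

Let us start with the bonds, in the step as drawn: `COC(=O)[N:1]=[N+:3]=[N-:5].CC(C)C[CH:4]=[CH2:2]>>COC(=O)[N:1]1[N:3]=[N:5][CH2:2][C@H:4]1CC(C)C`. Two bonds form, N1-C4 and N5-C2. The drawing shows no bond that breaks outright, while N1-N3 drops to a single bond and C4-C2 drops to a single bond. N1 carries the ester group, C4 carries the branched alkyl chain, and C2 is the methylene end of the alkene. The product holds a ring of five atoms: N1, N3, N5, C2 and C4.

As drawn, from left to right, this step is a 1,3-dipolar cycloaddition of an azide to an alkene.

At the saddle point, the reacting atoms form a ring of five atoms. The saddle point and the minima on both sides were optimised at B3LYP-D3(BJ)/def2-SVP, and this is the geometry's own level. Every other level in this answer is a single point on those geometries.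

Your question splits into parts. How high is the barrier at the geometry's own level? What does each other level give for it and for the reaction energy? How large is each shift, and in which direction?

The setting, unless another is named: electronic energy, B3LYP-D3(BJ)/def2-SVP, the gas phase, with a barrier measured from the separated molecules. Starting there, the step has a barrier of 12.0 kcal/mol above the separated molecules, in electronic energy at B3LYP-D3(BJ)/def2-SVP in the gas phase. With it comes a reaction energy of -30.6 kcal/mol between the separate, relaxed molecules of the two sides, in electronic energy at B3LYP-D3(BJ)/def2-SVP in the gas phase.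

Take B3LYP/def2-SVP next, which keeps the basis set of the geometry's own level. The calculation gives a barrier of 18.6 kcal/mol above the separated molecules, in electronic energy at B3LYP/def2-SVP//B3LYP-D3(BJ)/def2-SVP in the gas phase. Beside it stands a reaction energy of -24.0 kcal/mol between the separate, relaxed molecules of the two sides, in electronic energy at B3LYP/def2-SVP//B3LYP-D3(BJ)/def2-SVP in the gas phase. In electronic energy in the gas phase, the change from B3LYP-D3(BJ)/def2-SVP to B3LYP/def2-SVP//B3LYP-D3(BJ)/def2-SVP raises the barrier, counted from the separated molecules, by 6.6 kcal/mol.

What about PBE0-D3(BJ)/def2-SVP, which also keeps that basis set? Here the step has a barrier of 12.2 kcal/mol above the separated molecules, in electronic energy at PBE0-D3(BJ)/def2-SVP//B3LYP-D3(BJ)/def2-SVP in the gas phase. Beside that barrier stands a reaction energy of -38.2 kcal/mol between the separate, relaxed molecules of the two sides, in electronic energy at PBE0-D3(BJ)/def2-SVP//B3LYP-D3(BJ)/def2-SVP in the gas phase. In electronic energy in the gas phase, the change from B3LYP-D3(BJ)/def2-SVP to PBE0-D3(BJ)/def2-SVP//B3LYP-D3(BJ)/def2-SVP moves the barrier, counted from the separated molecules, by 0.2 kcal/mol: the two values count as about the same.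

What about ωB97M-V/def2-TZVP, the last in the set, whose basis set is a different one? This single point yields a barrier of 19.5 kcal/mol above the separated molecules, in electronic energy at ωB97M-V/def2-TZVP//B3LYP-D3(BJ)/def2-SVP in the gas phase. Its counterpart for the reaction is a reaction energy of -32.4 kcal/mol between the separate, relaxed molecules of the two sides, in electronic energy at ωB97M-V/def2-TZVP//B3LYP-D3(BJ)/def2-SVP in the gas phase. In electronic energy in the gas phase, the change from B3LYP-D3(BJ)/def2-SVP to ωB97M-V/def2-TZVP//B3LYP-D3(BJ)/def2-SVP raises the barrier, counted from the separated molecules, by 7.5 kcal/mol.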